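What sits on the reacting atoms? In the reactant `O=[N+]([O-])/[CH:4]=[CH:7]\[O:8][CH2:5][C:9]#[CH:3]`, an open-chain ether, C4 bears a nitro group and one hydrogen and is joined by a double bond to C7. C7 carries one hydrogen and the ether oxygen O8. O8 is tied to the methylene carbon C5, and C5 to C9 of a terminal alkyne, whose other carbon, C3, carries one hydrogen.

What stands on the other side? The product `O=[N+]([O-])[C@@H:4]([CH:3]=[C:9]=[CH2:5])[CH:7]=[O:8]` is an aldehyde, with C7 as its carbonyl carbon and O8 as its oxygen. C4 is a stereocentre bearing hydrogen, the nitro group, the aldehyde group and C3. C3 is one end of the allene, C9 its centre and C5 its methylene end.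

As drawn, from left to right, this step is a propargyl Claisen-type [3,3]-sigmatropic rearrangement to an allene.

Which bonds change? C4-C3 forms. O8-C5 breaks. C7-O8 rises to a double bond, and C4-C7 drops to a single bond. C5-C9 is single in the reactant and double in the product; C9-C3 is triple in the reactant and double in the product.

Both levels are run on one set of geometries, from B3LYP-D3(BJ)/def2-SVP; each reaction energy is taken between the reactant and the product, each at its lowest located minimum; all energies are electronic energies in the gas phase. The reaction energy of this step is -23.7 kcal/mol at B3LYP/def2-SVP, -23.1 kcal/mol at B3LYP-D3(BJ)/def2-SVP: a shift of +0.6 kcal/mol. Among the 197 steps counted for this class, the shift has its median at -1.7 kcal/mol; -3.2 kcal/mol to -0.1 kcal/mol holds eight of ten; this step is among those counted and lies over that span. For a further step in this class, its reaction energy at B3LYP/def2-SVP less 1.7 kcal/mol stands for the one at B3LYP-D3(BJ)/def2-SVP, give or take 1.6 kcal/mol (how far the span above reaches from its median); that margin is on the change of level alone. On this step: -23.7 kcal/mol less 1.7 kcal/mol gives -25.4 kcal/mol; at B3LYP-D3(BJ)/def2-SVP the calculation gives -23.1 kcal/mol, 2.3 kcal/mol away, outside the margin.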